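`C[Se@@:7](=[O:6])[CH2:1]/[CH:4]=[CH:5]/c1ccccc1>>C[Se:7][O:6][C@@H:5](c1ccccc1)[CH:4]=[CH2:1]`

`CC(C)(C)/[CH:5]=[CH:4]/[CH2:1][Se@@:7](C)=[O:6]>>CC(C)(C)[C@H:5]([O:6][Se:7]C)[CH:4]=[CH2:1]`

Each of the two reactions drawn here, read from left to right, is a [2,3]-sigmatropic rearrangement of an allylic sulfoxide or selenoxide (the Mislow-Evans type).

The single change between the two structures is the group on C5: a phenyl ring in the phenyl member, a tert-butyl group in the tert-butyl member. The rest of the two reactants is identical. Each reactant is an allylic selenoxide. Its selenium atom, Se7, carries a methyl group and the doubly bonded oxygen O6, and it is joined to the methylene carbon C1 of the three-carbon chain C1, C4, C5, in which C4 and C5 share the double bond. In both reactions the C5-O6 bond forms and the C1-Se7 bond breaks. The C4-C1 bond rises to a double bond, the C5-C4 bond drops to a single bond, and the Se7-O6 bond drops to a single bond. At the transition state the reacting atoms C1, C4, C5, O6 and Se7 form a ring of five atoms. The varied group is bonded directly to C5, one end of the bond that forms. Each product is an allylic selenenate ester: C5 bears the varied group, a hydrogen, O6 and a vinyl unit in which C4 is double-bonded to C1, while O6 is bound to Se7, which retains its methyl group.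

One set of geometries, from B3LYP-D3(BJ)/def2-SVP, serves both kinds of energy, and the harmonic frequencies come from there too; both members' barriers are counted from the reactant at its lowest located minimum; all barriers here come from one level, B3LYP-D3(BJ)/def2-SVP, in the gas phase; no lower barrier is named where the two lie within 1.0 kcal/mol; for the free energies every molecule counts as an ideal gas at 1 atm and 298.15 K.

For the phenyl member the barrier in electronic energy is 8.3 kcal/mol, for the tert-butyl member it is 7.1 kcal/mol: the tert-butyl member has the lower barrier, by 1.2 kcal/mol.

The barriers in free energy are 8.3 kcal/mol for the phenyl member and 7.7 kcal/mol for the tert-butyl member: the two lie 0.6 kcal/mol apart, too close to call.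

With the change of the kind of energy the phenyl member's barrier moves by 0.0 kcal/mol and the tert-butyl member's by +0.6 kcal/mol; the tert-butyl member's barrier less the phenyl member's makes a gap of -1.2 kcal/mol before the change and of -0.6 kcal/mol after, a move of 0.6 kcal/mol.

Over 155 counted pairs, made of 130 reactions of this class, by size, the median move is 0.3 kcal/mol for a barrier and 0.4 kcal/mol for a gap, and eight gaps of ten move by 1.0 kcal/mol or less; where the gap is called in electronic energy, in 99 pairs, the order holds in free energy in 86, turns in none and is too close to call in 13; the class's count takes in this pair too.

Should a further pair of this class come up, the gap in electronic energy carries over to free energy as it is, within 1.0 kcal/mol in eight cases of ten; the barriers themselves move no further in this class: 0.3 kcal/mol in the median against 0.4 kcal/mol; how true the harmonic treatment is lies outside these numbers.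

This pair's own move of the gap, 0.6 kcal/mol, lies within the 1.0 kcal/mol that covers eight cases of ten; the order of the two is called in electronic energy and too close to call in free energy.

How often such an estimate holds was counted on some computed cases of the class; for further cases it may hold less often.

Outside that comparison, on the same geometries, the more reliable ωB97M-V/def2-TZVP gives electronic barriers of 16.3 kcal/mol for the phenyl member and 14.8 kcal/mol for the tert-butyl member.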